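The forecaster saw the structures, the bonds that change, the level, the medium and the question. It saw no number of the calculation. I start where it started, with the drawing. The step as drawn is `CC(=O)[C:1](C)=[N+:8]=[N-:6].C[C:9]#[C:5]c1ccoc1>>CC(=O)[C@:1]1(C)[N:8]=[N:6][C:9](C)=[C:5]1c1ccoc1`.

The step drawn here, read from left to right, is a 1,3-dipolar cycloaddition of a diazo compound to an alkyne.

Partner A is `CC(=O)[C:1](C)=[N+:8]=[N-:6]`, which bears C1, N6 and N8, and partner B is `C[C:9]#[C:5]c1ccoc1`, which bears C5 and C9.

I read off the atoms one at a time. C1 carries a methyl group and an acetyl group, and it is joined to N8. N6 is the terminal nitrogen. C5 carries the furan ring. C9 carries a methyl group. C5 and C9 share the triple bond. Two bonds must form: C1-C5 and N6-C9. In the product the new ring holds five atoms: C1, N8, N6, C9 and C5. C1-N8 drops to a single bond. C5-C9 is triple on the left and double on the right. In the product C1 has four single bonds, to the acetyl carbon, the methyl carbon, N8 and C5. That is all the drawing tells me.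

Now I retrace the forecaster's line. The forecaster judged that an internal alkyne would be a sluggish partner. It expected the triple bond to have to bend on the way up. It also expected only a modest activation of this diazo unit. The forecaster inferred its barrier from those points.

Then the lengths. The forecaster assumed that the lone pair on nitrogen would repel the approaching carbon. It expected C1-C5 to be the shorter forming bond at the saddle point, and it expected N6-C9 to be the longer one.

Then the look of the saddle point. The forecaster pictured forming bonds that stay long and an alkyne that is only partly bent. It concluded that the transition state would be central.

I keep those points in view and go to the calculation.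

Energies come next, and I fix the convention for them: unless something else is named, barriers are counted from the separated molecules and given in electronic energy with zero-point energy, in the gas phase, at ωB97M-V/def2-TZVP//B3LYP-D3(BJ)/def2-SVP. What does closing the ring deliver? The calculation gives a -47.1 kcal/mol reaction energy between the separate, relaxed molecules of the two sides, in electronic energy with zero-point energy at ωB97M-V/def2-TZVP//B3LYP-D3(BJ)/def2-SVP in the gas phase.

Now the climb. I take its cost apart, partner by partner. The 21.5 kcal/mol of electronic energy to distort partner A, the 13.2 kcal/mol of electronic energy to distort partner B and the electronic interaction energy of -20.2 kcal/mol between them add up to the barrier of 14.5 kcal/mol in electronic energy above the separated molecules at B3LYP-D3(BJ)/def2-SVP in the gas phase. Which partner pays the greater share? The electronic distortion energy of partner B at B3LYP-D3(BJ)/def2-SVP in the gas phase, 13.2 kcal/mol, is smaller than that of partner A, 21.5 kcal/mol. Which orbital pair sits closer? The gap from the HOMO of partner B to the LUMO of partner A at B3LYP-D3(BJ)/def2-SVP, 4.1 eV, is smaller than the gap from the HOMO of partner A to the LUMO of partner B at B3LYP-D3(BJ)/def2-SVP, 6.2 eV.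

Now the whole climb, on the convention I fixed. The step has a barrier that comes to 19.3 kcal/mol above the separated molecules, in electronic energy with zero-point energy at ωB97M-V/def2-TZVP//B3LYP-D3(BJ)/def2-SVP in the gas phase. The blind forecast of 23.0 kcal/mol for the barrier in electronic energy with zero-point energy above the separated molecules at ωB97M-V/def2-TZVP//B3LYP-D3(BJ)/def2-SVP in the gas phase was 3.7 kcal/mol too high.

Next I go to the geometry at the saddle point. I begin with the carbon-carbon bond in the making. The optimised structure has C1-C5 measuring 2.35 Å at the transition state. The forecast of 2.25 Å for C1-C5 was 0.10 Å too short, which counts as a hit.

I turn to the other new bond. Here the saddle point has N6-C9 measuring 2.12 Å. The forecast of 2.45 Å for N6-C9 was 0.33 Å too long.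

For scale, the path ends with C1-C5 measuring 1.51 Å at the product end of the path and N6-C9 measuring 1.42 Å.

Lengths are one measure. Next I want bond orders. For the bookkeeping, by bond order is meant the Wiberg bond order in the IAO basis, by charge the IAO charge, at B3LYP-D3(BJ)/def2-SVP. The new bonds show a C1-C5 bond order of 0.25 at the transition state and an N6-C9 bond order of 0.34. Among the bonds already present, the saddle point has a C1-N8 bond order of 1.24, a C5-C9 bond order of 2.38 and an N8-N6 bond order of 2.24.

How do the two new bonds compare? N6-C9 and C1-C5 are about equally far along at the transition state, with a synchronicity of 0.91 at the transition state.

How far have they come? C1-C5 stands at 25% of its change in bond order at the transition state, and N6-C9 stands at 30% of its change in bond order. The two forming bonds have made 28% of their change in bond order on average. The path has a single stage. The blind forecast that the transition state would be central does not hold: the saddle point is early.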